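The (trimethylsilyl)methyl member: `C[Si](C)(C)C[C:6](=O)[O:3]/[CH:5]=[CH:1]\[CH:2]=[N:7]\C>>C[Si](C)(C)C[C:6](=O)[N:7](C)/[CH:2]=[CH:1]\[CH:5]=[O:3]`

The pentafluorophenyl member: `C/[N:7]=[CH:2]/[CH:1]=[CH:5]\[O:3][C:6](=O)c1c(F)c(F)c(F)c(F)c1F>>C[N:7](/[CH:2]=[CH:1]\[CH:5]=[O:3])[C:6](=O)c1c(F)c(F)c(F)c(F)c1F`

The two reactions drawn here belong to one class: read from left to right, each is a 1,5-shift of an acyl group from oxygen to nitrogen.

What stays the same in both: each reactant is an open chain with an enol ester at one end and an imine at the other. Walking along it, N7 carries a methyl group and is double-bonded to C2, C2 is joined to C1, C1 is double-bonded to C5, C5 is joined to O3, and O3 is the ester oxygen on the carbonyl carbon C6. In both reactions N7-C6 forms and O3-C6 breaks, so the acyl group passes from O3 to N7. Along the chain, C2-C1 rises to a double bond, C5-O3 rises to a double bond, N7-C2 drops to a single bond and C1-C5 drops to a single bond. The carbonyl oxygen on C6 stays bonded to C6 in reactant and product.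

The one group that is changed sits on C6 itself, the atom where one bond forms and another breaks. In the (trimethylsilyl)methyl member, C6 carries a methylene carbon, and that carbon carries a silicon atom with three methyl groups. In the pentafluorophenyl member, C6 carries a benzene ring directly, with a fluorine on each of the five remaining ring carbons.

Each product is a tertiary amide: N7 bears the methyl group, the acyl group through C6, and C2, which opens a three-carbon chain ending in an aldehyde at C5, with O3 as its oxygen.

The zero of both barriers is the reactant at its lowest located minimum; two barriers that lie 1.0 kcal/mol or less apart count as too close to call; the geometries come from B3LYP-D3(BJ)/def2-SVP for both levels; the barriers are told in electronic energy, in the gas phase.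

The (trimethylsilyl)methyl member comes to a barrier of 13.7 kcal/mol at B3LYP-D3(BJ)/def2-SVP, the pentafluorophenyl member to one of 9.7 kcal/mol; between the two lies a gap of 4.0 kcal/mol, the pentafluorophenyl member being the lower.

At ωB97M-V/def2-TZVP the barrier is 16.7 kcal/mol for the (trimethylsilyl)methyl member and 11.8 kcal/mol for the pentafluorophenyl member: the pentafluorophenyl member has the lower one, by 4.9 kcal/mol.

The barriers move by +3.0 kcal/mol for the (trimethylsilyl)methyl member and by +2.1 kcal/mol for the pentafluorophenyl member between B3LYP-D3(BJ)/def2-SVP and ωB97M-V/def2-TZVP: the gap (the pentafluorophenyl member's barrier less the (trimethylsilyl)methyl member's) goes from -4.0 kcal/mol to -4.9 kcal/mol and so moves by 0.9 kcal/mol.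

With 171 pairs of 150 reactions of this class counted, by size, the median move is 2.8 kcal/mol for a barrier and 0.5 kcal/mol for a gap, and eight gaps of ten move by 1.2 kcal/mol or less; 104 of the pairs have a gap that is called at B3LYP-D3(BJ)/def2-SVP: at ωB97M-V/def2-TZVP the order is kept in 94 of these, turned round in none and too close to call in 10; the count holds this pair too.

For a further pair of this class, take the gap at B3LYP-D3(BJ)/def2-SVP as the estimate of the gap at ωB97M-V/def2-TZVP, usually to within 1.2 kcal/mol; a barrier by itself moves by 2.8 kcal/mol in the median, at least twice as far as a gap (0.5 kcal/mol); none of these numbers says how accurate either level is.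

This pair's own move of the gap, 0.9 kcal/mol, lies within the 1.2 kcal/mol of eight in ten; and the order stands: the lower barrier is the pentafluorophenyl member's at B3LYP-D3(BJ)/def2-SVP and at ωB97M-V/def2-TZVP.

How often such an estimate holds was counted on some computed cases of the class; for further cases it may hold less often.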